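`C[C:5]1=[C:6](C(F)(F)F)[C@@:1]2(F)[C:2](=O)[O:9][C@@H:4]1[CH:7]=[CH:3]2`

A fluorine atom sits on C1 and a single hydrogen on C4 in the reaction as drawn, `C[C:5]1=[C:6](C(F)(F)F)[C@@:1]2(F)[C:2](=O)[O:9][C@@H:4]1[CH:7]=[CH:3]2>>O=[C:2]=[O:9].C[c:5]1[cH:4][cH:7][cH:3][c:1](F)[c:6]1C(F)(F)F`. C6, next to C1, bears a trifluoromethyl group, and C5, next to C4, bears a methyl group. C2 is the carbon of a carbonyl group, and O9 is the oxygen that joins C2 to C4 in an ester link. C3 and C7 each bear one hydrogen.

The step drawn here, read from left to right, is a retro-Diels-Alder loss of carbon dioxide from the bicyclic adduct of a 2-pyrone and an alkyne.

What is the starting molecule? The reactant `C[C:5]1=[C:6](C(F)(F)F)[C@:1]2(F)[CH:3]=[CH:7][C@H:4]1[O:9][C:2]2=O` is a bicycle with C1 and C4 as its bridgeheads. Three bridges of two atoms each run between them: one through C6 and C5, one through C3 and C7, and one through C2 and O9. The first two of these are carbon bridges, each drawn with a double bond, C6-C5 and C3-C7. The third is the ester bridge. Any two of the bridges close a ring of six atoms.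

Which bonds break? There are two, C1-C2 and C4-O9. Both lie in the ester bridge, one at each bridgehead, and both go in the same step. No new bond forms between atoms that were apart in the reactant.

What becomes of the ester bridge? O9 stays on C2, and the carbonyl oxygen stays there as well. O9-C2 rises to a double bond. C2 then carries two double bonds to oxygen, and the bridge leaves as carbon dioxide, `O=C=O`.

What becomes of the ring that remains? The carbon atoms C1, C3, C7, C4, C5 and C6 stay joined in that sequence, through C1-C3, C3-C7, C7-C4, C4-C5, C6-C5 and C1-C6. In the reactant, two of these bonds are drawn double and four single. In the product `Cc1cccc(F)c1C(F)(F)F` they make up a benzene ring.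

Where do the groups end up? Each stays on its own atom: the fluorine on C1, the trifluoromethyl group on C6, the methyl group on C5, and one hydrogen each on C4, C7 and C3. The trifluoromethyl group stands on the ring between the carbon with the fluorine and the carbon with the methyl group.

Counted from the minimum at the reactant end of the path, the energies are electronic, at B3LYP-D3(BJ)/def2-SVP in the gas phase; how far a bond has come is measured by the share made of its change in Wiberg bond order from end to end of the path. 16.2 kcal/mol up to the saddle point, -54.5 kcal/mol from end to end of the path. The saddle point in numbers: C1-C2 1.79 Å (bond order 0.58) and C4-O9 1.90 Å (bond order 0.46).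

On the mean the two breaking bonds have come 41% of their way at the saddle point; the 372 steps of its class computed alike show a median of 39%, eight of ten between 36% and 41%: this step lies at the upper edge of that span, within a point of its end. Halved at the median of their reaction energies, -53.4 kcal/mol, these steps show a median of 39% at the saddle points of the more downhill half and of 39% in the other half: within a point of each other: in this class the two halves do not part; this step is of the more downhill half. Three classes, computed alike and ordered by their median reaction energies, each with that median and, behind it, the median of how far the bonds have come at its saddle points: this step's own class, 372 steps: -53.4 kcal/mol, 39%; 235 steps of the kind a transfer of two hydrogens from an amine borane to a carbonyl group: -17.5 kcal/mol, 38%; 171 steps of the kind a 1,3-shift of a silyl group from carbon to oxygen: -7.8 kcal/mol, 54%. Of every 100 steps of this step's class 0 have the bond in C1-C2's place further along at the saddle point, 83 the one in C4-O9's place, and in 17 the two are level or no call can be made; in this step C4-O9 is the further along. Within 3 points of the median of this step's class: there lie eight of ten or more of its steps, and so much a next step of the class has to allow for.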